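Two bonds have to be made in `O=[C:9]=[C:1](C(F)(F)F)C(F)(F)F.[CH:6]#[CH:3]>>O=[C:9]1[C:1](C(F)(F)F)(C(F)(F)F)[CH:3]=[CH:6]1`: C1-C3 and C9-C6. Neither is present in the reactants, and no bond is drawn as broken outright. C1-C9, drawn double on the left, drops to a single bond, and C6-C3, drawn triple on the left, stands double on the right. C1 carries both trifluoromethyl groups and C9 carries the oxygen, while C3 and C6 each carry one hydrogen. Once both new bonds stand, the carbons C1, C3, C6 and C9 make a four-membered ring, with the oxygen on C9 outside it. The step drawn here, read from left to right, is a [2+2] cycloaddition of a ketene with an alkyne to a cyclobutenone.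

The saddle point between these two sides and the minima on both sides were optimised at B3LYP-D3(BJ)/def2-SVP, and every other level in this discussion is a single point on those geometries. Two matters stand open. How high is the barrier at each level, and how far does the number differ from one level to the next? And what energy separates the two sides at each level?

Unless something else is named, an energy here is an electronic energy at B3LYP-D3(BJ)/def2-SVP in the gas phase, and a barrier is counted from the separated molecules. The geometry's own level comes first, and the step has to pass a barrier in electronic energy above the separated molecules at B3LYP-D3(BJ)/def2-SVP in the gas phase that comes to 26.1 kcal/mol. Between the two sides the calculation places a reaction energy in electronic energy between the separate, relaxed molecules of the two sides at B3LYP-D3(BJ)/def2-SVP in the gas phase that comes to -45.4 kcal/mol.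

The remaining levels come one name after another. What does the saddle point come to at the first of them? On those geometries the step has to pass a barrier in electronic energy above the separated molecules at B3LYP/6-31G(d)//B3LYP-D3(BJ)/def2-SVP in the gas phase that comes to 28.3 kcal/mol. For the two sides the same name returns a reaction energy in electronic energy between the separate, relaxed molecules of the two sides at B3LYP/6-31G(d)//B3LYP-D3(BJ)/def2-SVP in the gas phase that comes to -43.1 kcal/mol. Set against B3LYP-D3(BJ)/def2-SVP, B3LYP/6-31G(d)//B3LYP-D3(BJ)/def2-SVP raises the barrier, counted from the separated molecules, by 2.2 kcal/mol, both in electronic energy in the gas phase.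

The next name keeps the same basis set, and on those geometries it returns a barrier in electronic energy above the separated molecules at M06-2X/6-31G(d)//B3LYP-D3(BJ)/def2-SVP in the gas phase that comes to 28.6 kcal/mol. The two sides stand at a reaction energy in electronic energy between the separate, relaxed molecules of the two sides at M06-2X/6-31G(d)//B3LYP-D3(BJ)/def2-SVP in the gas phase that comes to -48.1 kcal/mol. Set against B3LYP-D3(BJ)/def2-SVP, M06-2X/6-31G(d)//B3LYP-D3(BJ)/def2-SVP raises the barrier, counted from the separated molecules, by 2.5 kcal/mol, both in electronic energy in the gas phase.

Three names remain, and two of them share the basis set of the geometry's own level. On those geometries the first of this pair assigns the step a barrier in electronic energy above the separated molecules at PBE0-D3(BJ)/def2-SVP//B3LYP-D3(BJ)/def2-SVP in the gas phase that comes to 23.3 kcal/mol. Its figure for the two sides is a reaction energy in electronic energy between the separate, relaxed molecules of the two sides at PBE0-D3(BJ)/def2-SVP//B3LYP-D3(BJ)/def2-SVP in the gas phase that comes to -54.5 kcal/mol. Set against B3LYP-D3(BJ)/def2-SVP, PBE0-D3(BJ)/def2-SVP//B3LYP-D3(BJ)/def2-SVP lowers the barrier, counted from the separated molecules, by 2.8 kcal/mol, both in electronic energy in the gas phase.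

The second of the pair assigns the step a barrier in electronic energy above the separated molecules at ωB97X-D/def2-SVP//B3LYP-D3(BJ)/def2-SVP in the gas phase that comes to 29.6 kcal/mol. Its figure for the two sides is a reaction energy in electronic energy between the separate, relaxed molecules of the two sides at ωB97X-D/def2-SVP//B3LYP-D3(BJ)/def2-SVP in the gas phase that comes to -50.6 kcal/mol. Set against B3LYP-D3(BJ)/def2-SVP, ωB97X-D/def2-SVP//B3LYP-D3(BJ)/def2-SVP raises the barrier, counted from the separated molecules, by 3.5 kcal/mol, both in electronic energy in the gas phase.

What does the saddle point come to at the last name, which stands on a basis set of its own? On those geometries the step has to pass a barrier in electronic energy above the separated molecules at ωB97M-V/def2-TZVP//B3LYP-D3(BJ)/def2-SVP in the gas phase that comes to 32.5 kcal/mol. The two sides stand at a reaction energy in electronic energy between the separate, relaxed molecules of the two sides at ωB97M-V/def2-TZVP//B3LYP-D3(BJ)/def2-SVP in the gas phase that comes to -41.8 kcal/mol. Set against B3LYP-D3(BJ)/def2-SVP, ωB97M-V/def2-TZVP//B3LYP-D3(BJ)/def2-SVP raises the barrier, counted from the separated molecules, by 6.4 kcal/mol, both in electronic energy in the gas phase.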